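Which bonds have to be made and broken, named by their atom labels, on the way through `CC(C)[CH2:6][C@H:4](C)[O:3][CH:5]=[O:7]>>CC(C)/[CH:6]=[CH:4]/C.[O:3]=[CH:5][OH:7]`?

The step drawn here, read from left to right, is an ester pyrolysis (syn elimination of an acid from a carboxylic or carbonic ester).

One bond has to be made and two have to be broken: H6-O7 forms, H6-C6 breaks and C4-O3 breaks. The starting molecule is a formate ester on a secondary carbon. C4 carries the ester oxygen O3, a methyl group, one hydrogen and C6, and it is a stereocentre as drawn. C6 is a methylene carbon next to C4; besides H6 it carries a second hydrogen and an isopropyl group. O3 links C4 to the formyl carbon C5, which carries one hydrogen and the carbonyl oxygen O7. The isopropyl group and the methyl group on C4 take no part in the bond changes. H6 starts on a carbon and ends on an oxygen, and the oxygen that takes it, O7, stands two bonds away from O3. At the saddle point the reacting atoms form a ring of six atoms: H6, C6, C4, O3, C5 and O7.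

The molecule comes apart into an alkene and an acid. C6-C4 rises to a double bond, drawn trans, with the methyl group on C4 and the isopropyl group on C6, and each of these two carbons now bears one hydrogen. O3-C5 rises to a double bond and C5-O7 drops to a single bond. In formic acid O7 is now the hydroxyl oxygen, bearing the former H6, and O3 is the carbonyl oxygen. C4 is no longer a stereocentre.

Barriers from the reactant at its lowest located minimum, in electronic energy, in the gas phase, on geometries optimised at B3LYP-D3(BJ)/def2-SVP.

Between M06-2X/def2-TZVP and ωB97M-V/def2-TZVP this step's barrier moves by -2.6 kcal/mol: from 52.0 kcal/mol to 49.4 kcal/mol.

That move has a median of -2.5 kcal/mol in its class (151 steps computed alike) and runs from -2.8 kcal/mol to -1.5 kcal/mol in eight of ten: this step lies inside that span.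

What to allow for on a next step of this class computed alike: 1.0 kcal/mol around the barrier at M06-2X/def2-TZVP with the class's median added, as in eight of ten or more of these steps.

For this step the sum is 49.5 kcal/mol and the barrier at ωB97M-V/def2-TZVP 49.4 kcal/mol: 0.1 kcal/mol apart, within the allowance; without the median added the miss is 2.6 kcal/mol; this step is itself among the 151 steps counted.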